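The forecaster saw two drawn molecules, the list of bonds that change, and the question asked of them. It saw no length, no energy and no charge from any calculation.

What do the drawings say? Partner A is `C[N-:4][N+:1]#[C:8]C(F)(F)F`, which bears N1, N4 and C8, and partner B is `[CH2:6]=[C:2](C#N)C#N`, which bears C2 and C6. In partner A a methyl group sits on N4, which bears the formal negative charge, and a trifluoromethyl group sits on C8. In partner B both cyano groups stand on C2, and C6 is a methylene end. C8-C2 forms and N4-C6 forms, so a five-membered ring closes, `CN1CC(C#N)(C#N)C(C(F)(F)F)=N1`.

How would the two new bonds look at the saddle point? The forecaster reasoned that the two cyano groups pull density away from the alkene and leave C6 as the site open to attack. It thought that N4 would be the attacking end of partner A, while C8 was thought to be weakened as a nucleophile by its trifluoromethyl group. N4-C6 was therefore expected to be the more developed of the two contacts. C8-C2 should stay long, the forecaster argued, since C2 with its two cyano groups could carry negative charge and would have no need to bond soon.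

How high would the barrier be, and where would the saddle point lie? The forecaster judged that a reactive dipole and a well-suited partner should give a low barrier, even when counted from the complex. It inferred from long forming bonds that the transition state would come early.

Now the computed geometry, beginning with the nitrogen end. The reacting atoms form a ring of five atoms, and the optimised saddle point has N4-C6 at 2.16 Å at the transition state. The forecast of 2.05 Å for N4-C6 is 0.11 Å shorter than the calculated value and counts as a hit.

The carbon end comes next, where the same structure shows C8-C2 at 2.46 Å. On this distance, the forecast of 2.70 Å for C8-C2 is 0.24 Å longer than the calculated value.

How far have the bonds come by then? A word on the measures is needed: the bond orders are of Wiberg's kind, in the IAO basis and the charges are IAO charges, at B3LYP-D3(BJ)/def2-SVP. By that count, N4-C6 has covered 30% of the way to its product bond order at the transition state, and C8-C2 has covered 18% of the way to its product bond order. Over the pair, the two forming bonds have made 24% of their change in bond order on average. In the same structure, partner A has given up 0.17 e of charge at the transition state. As to the place of the saddle point on the path, the blind forecast that the transition state would be early holds: this is an early transition state.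

What remains is the height of the climb. The convention for energies is this: unless something else is named, an energy here is an electronic energy at M06-2X/def2-TZVP on geometries from B3LYP-D3(BJ)/def2-SVP in the gas phase, and a barrier is counted from the complex of the two partners. The end of the path lies at a reaction energy in electronic energy between the minima at the two ends of the path at M06-2X/def2-TZVP//B3LYP-D3(BJ)/def2-SVP in the gas phase that comes to -56.4 kcal/mol. For the climb itself the calculation finds a barrier in electronic energy above the complex of the two partners at M06-2X/def2-TZVP//B3LYP-D3(BJ)/def2-SVP in the gas phase that comes to 8.4 kcal/mol. The blind forecast of 9.0 kcal/mol for the barrier in electronic energy above the complex of the two partners at M06-2X/def2-TZVP//B3LYP-D3(BJ)/def2-SVP in the gas phase lies 0.6 kcal/mol over the calculated value and counts as a hit.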